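Let us take stock of what the forecaster could see, and what not. It had the two drawn structures, `[H]/N=[C:6]([CH:9]=O)/[C:3](C)=[N:5]\O` and `C[C:3](=[C:6]=N)[N:5](O)[CH:9]=O`, the bonds that change, and the method to be used. It had no energy, no length and no bond order from the calculation. You can read the same things off the drawing yourself. C9 is the carbon of the formyl group and hangs on C6. C6 carries the imine nitrogen and is joined to C3. C3 bears the methyl group and the oxime nitrogen N5, which carries the hydroxyl group. In the step, C6-C9 breaks and C9-N5 forms, so the formyl group moves from C6 to N5 across C3. Which atoms close the ring at the saddle point? C6, C3, N5 and C9, a ring of four atoms.

How did the reasoning go from there? The forecaster reasoned that a four-centre migration of this kind should be costly, since a strong carbon-carbon bond would have to stretch before the new bond to nitrogen could help. It thought that the carbonyl group on C9 would ease the passage somewhat, and that the lone pair on N5 should attack a carbonyl carbon decently. Against that, the forecaster argued that building the cumulated product from the conjugated skeleton would cost energy, and that the hydroxyl group on N5 would weaken its attack. The barrier was therefore expected to be high. The forecaster pictured a transition state midway along the path. It expected both partial bonds to be stretched to similar lengths, and it thought that the breaking bond would be the longer of the two.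

Now to the optimised saddle point, bond by bond. Take the new bond to nitrogen to begin with: the structure has a C9-N5 distance of 2.05 Å at the transition state, and the same contact ends as a C9-N5 distance of 1.37 Å at the product end of the path. The blind forecast of 1.95 Å for C9-N5 at the transition state came out 0.10 Å too short, which counts as a hit. What about the carbon-carbon bond that the formyl group gives up? It starts as a C6-C9 distance of 1.51 Å at the reactant end of the path and reaches a C6-C9 distance of 2.18 Å at the transition state. On this length, the forecast of 2.05 Å for C6-C9 came out 0.13 Å too short, which counts as a hit.

Lengths tell you where the atoms are; how far have the bonds themselves come? A word on definitions: charges are IAO charges and bond orders are Wiberg bond orders in the IAO basis, at B3LYP-D3(BJ)/def2-SVP. By that measure C9-N5 has made 28% of its change in bond order at the transition state, while C6-C9 has made 74% of its change in bond order. On average the two forming and breaking bonds stand at 51% of their change in bond order. As for the place of the saddle point on the path, the blind forecast that the transition state would be central holds: the transition state is central.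

One question is left: how high is the climb? Before any energy you need the convention: what follows is electronic energy at ωB97M-V/def2-TZVP on geometries from B3LYP-D3(BJ)/def2-SVP in the gas phase wherever nothing else is named, with each barrier counted from the minimum at the reactant end of the path. For the formyl shift the calculation arrives at a barrier in electronic energy above the minimum at the reactant end of the path at ωB97M-V/def2-TZVP//B3LYP-D3(BJ)/def2-SVP in the gas phase that comes to 69.1 kcal/mol. Set against this value, the blind forecast of 42.0 kcal/mol for the barrier in electronic energy above the minimum at the reactant end of the path at ωB97M-V/def2-TZVP//B3LYP-D3(BJ)/def2-SVP in the gas phase came out 27.1 kcal/mol too low.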